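`CC[C:1]1=[CH:4][C@H:3](C)[O:7]1`

Start with what hangs on the ring. The reactant has a four-membered ring, and it holds one oxygen and three carbons. In it, C1 carries an ethyl group, is bonded to O7 and has a double bond to C4. C4 carries one hydrogen. C3 carries a methyl group and a hydrogen, is bonded to O7, and is the one stereocentre in the molecule. So the ring oxygen stands between the carbon with the ethyl group and the carbon with the methyl group. The step as drawn is `CC[C:1]1=[CH:4][C@H:3](C)[O:7]1>>CC[C:1](/[CH:4]=[CH:3]/C)=[O:7]`. The step drawn here, read from left to right, is a four-electron ring opening of a 2H-oxete.

Now read the two sides against each other. Both sides hold the same atoms, and nothing is added or taken away. O7-C3 breaks, so the ring is gone on the right. C1-C4 drops to a single bond. O7-C1 rises to a double bond, and C4-C3 rises to a double bond. The right-hand side is an open chain: a ketone at C1 with the ethyl group still on it, and a double bond between C4 and C3, drawn trans, with the methyl group on C3. The stereocentre at C3 is gone.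

Those are the two ends. To put energies on the path between them, one convention comes in here. What follows is electronic energy at B3LYP-D3(BJ)/def2-SVP in the gas phase wherever nothing else is named, with each barrier counted from the minimum at the reactant end of the path. By bond order is meant the Wiberg bond order in the IAO basis.

How long is O7-C3 on the way to the top? 25% into the stretch of the path in which the bonds change, the electronic energy at B3LYP-D3(BJ)/def2-SVP in the gas phase stands at 18.9 kcal/mol above the minimum at the reactant end of the path; O7-C3 is 1.79 Å long (bond order 0.75).

Where does the transition state lie? The transition state comes at 52% of the stretch of the path in which the bonds change. For the climb to it the calculation gives a barrier of 23.6 kcal/mol in electronic energy above the minimum at the reactant end of the path at B3LYP-D3(BJ)/def2-SVP in the gas phase. Right beside it stands a barrier of 26.3 kcal/mol in electronic energy above the minimum at the reactant end of the path at ωB97M-V/def2-TZVP//B3LYP-D3(BJ)/def2-SVP in the gas phase.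

How does that place on the path read against the bond changes? Judged by how far the bond changes have come, the transition state is central.

Do the bonds change in one go or in separate stages? Along the path the bonds change in one stage.

Where along the way does O7-C3 reach its midway mark? O7-C3 is half changed at 54% of the stretch of the path in which the bonds change.

Then comes the other side of the transition state, and O7-C3 is again the bond to look at. 93% into the stretch of the path in which the bonds change, the electronic energy at B3LYP-D3(BJ)/def2-SVP in the gas phase stands at 11.9 kcal/mol above the minimum at the reactant end of the path; O7-C3 is 2.25 Å long (bond order 0.13). At 93% of that stretch the path is not yet at its end: the energy there lies 38.6 kcal/mol above the minimum at the product end of the path. For the step as a whole the calculation has a reaction energy of -26.7 kcal/mol in electronic energy between the minima at the two ends of the path at B3LYP-D3(BJ)/def2-SVP in the gas phase.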